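`COC[C:1]1=[CH:2][C@H:5]2O[C@@H:4]1[CH:6]=[CH:8]2>>COC[C:1]#[CH:2].o1[cH:5][cH:8][cH:6][cH:4]1`

`Fc1cc(F)cc([C:1]2=[CH:2][C@@H:5]3O[C@H:4]2[CH:6]=[CH:8]3)c1>>Fc1cc(F)cc([C:1]#[CH:2])c1.o1[cH:5][cH:8][cH:6][cH:4]1`

Read from left to right, both reactions drawn here are of one class: each is a retro-Diels-Alder loss of an alkyne from a 7-oxanorbornadiene to a furan.

Both the methoxymethyl member and the 3,5-difluorophenyl member rest on one bicyclic skeleton: a six-membered carbon ring spanned by an oxygen bridge. In each reactant the oxygen links the bridgehead carbons C4 and C5. These two atoms are also joined by two carbon bridges, C1 and C2 on one side and C6 and C8 on the other, and each pair is drawn with a double bond. C1 is bonded to C4 and C2 to C5, while C6 is bonded to C4 and C8 to C5. The bond changes as drawn are the same in both reactions: C5-C2 and C4-C1 break, and no bond forms between atoms that were previously unbonded. C1-C2, drawn double in the reactant, is drawn triple in the alkyne. C5-C8 and C6-C4 rise to double bonds, C8-C6 drops to a single bond, and the oxygen stays bonded to C4 and C5. The one group that is changed stands on C1, an atom that loses a bond. It is a methoxymethyl group, joined through its methylene carbon, in the methoxymethyl member, and a 3,5-difluorophenyl group, joined through a ring carbon, in the 3,5-difluorophenyl member. C2 carries a hydrogen in both. Furan, built from C4, C6, C8, C5 and the oxygen, is a product of both reactions. The other product of each is a terminal alkyne that keeps the changed group on C1.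

A barrier means, for both members, the height above the reactant at its lowest located minimum; electronic energy and the level B3LYP-D3(BJ)/def2-SVP hold for every barrier here; one set of geometries, from the gas phase, serves both media; which barrier is the lower is said only for gaps over 1.0 kcal/mol.

The methoxymethyl member comes to a barrier of 36.3 kcal/mol in the gas phase, the 3,5-difluorophenyl member to one of 35.0 kcal/mol: the 3,5-difluorophenyl member has the lower one, by 1.3 kcal/mol.

In a conductor-like polarizable continuum model of acetonitrile, the methoxymethyl member has a barrier of 36.0 kcal/mol and the 3,5-difluorophenyl member one of 35.9 kcal/mol: the two lie 0.1 kcal/mol apart, too close to call.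

Going from the gas phase to the conductor-like model of acetonitrile, the barrier of the methoxymethyl member moves by -0.3 kcal/mol, that of the 3,5-difluorophenyl member by +0.9 kcal/mol; the 3,5-difluorophenyl member's barrier less the methoxymethyl member's makes a gap of -1.3 kcal/mol before the change and of -0.1 kcal/mol after, a move of 1.2 kcal/mol.

Over 202 counted pairs, made of 157 reactions of this class, the same change of medium moves a barrier by 0.2 kcal/mol in the median and a pair's gap by 0.3 kcal/mol, sizes without sign; eight of ten gaps move by 0.5 kcal/mol or less; among the 95 pairs with a called gap in the gas phase the order is the same in the conductor-like model of acetonitrile for 90, the other way round for none and too close to call for 5; the count holds this pair too.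

With a further pair of the class in view, what the gap is in the gas phase serves as the estimate in the conductor-like model of acetonitrile, and 0.5 kcal/mol is what eight of ten keep within; against a gap's 0.3 kcal/mol, a barrier's own median move is 0.2 kcal/mol: no more; none of these numbers says how accurate the continuum model is.

Here the gap moves by 1.2 kcal/mol and so lies beyond the 0.5 kcal/mol that eight of ten keep; the 3,5-difluorophenyl member has the lower barrier in the gas phase; in the conductor-like model of acetonitrile the two are too close to call.

How often such an estimate holds was counted on some computed cases of the class; for further cases it may hold less often.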